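`C[C:3]#[N+:4][CH-:7]/[C:9](C)=[C:1](/c1ccccc1F)[CH3:8]`

The bonds that have to be made and broken, H8-C3 and H8-C8, stand in the reaction as drawn: `C[C:3]#[N+:4][CH-:7]/[C:9](C)=[C:1](/c1ccccc1F)[CH3:8]>>C/[CH:3]=[N:4]/[CH:7]=[C:9](/C)[C:1](c1ccccc1F)=[CH2:8]`. The step drawn here, read from left to right, is a [1,6] shift of hydrogen from a methyl group, cis to the dipole on the far carbon of the vinyl group, to the nitrile carbon of a C-vinyl nitrile ylide, giving a 2-azatriene. The molecule on the left is neutral overall and has two formal charges: N4 carries the plus charge and C7 the minus charge. C3 holds a methyl group and a triple bond to N4, and it has two neighbours only. N4 links C3 to C7, and C7 bears one hydrogen and joins C9. C9 carries a methyl group and a double bond to C1. C1 holds two further groups: a phenyl ring with fluorine at the ortho position, and the methyl carbon C8, which bears H8 and two other hydrogens. The atoms C8, C1, C9, C7, N4 and C3 form a chain of six, and H8 passes from one end of that chain to the other. The molecule on the right has no formal charge. The new H8-C3 bond forms at the nitrile carbon, which then bears H8 and its methyl group and has a double bond to N4. The H8-C8 bond is lost, and C8 is left with two hydrogens as a methylene end. C8-C1 rises to a double bond. C1-C9 drops to a single bond. C9-C7 rises to a double bond. The energies are electronic, in the gas phase; one set of geometries, optimised at B3LYP-D3(BJ)/def2-SVP, serves both levels; by reaction energy is meant the difference between the reactant and the product, each at its lowest located minimum. From B3LYP-D3(BJ)/def2-SVP to ωB97M-V/def2-TZVP this step's reaction energy goes from -21.3 kcal/mol to -26.2 kcal/mol: a shift of -4.9 kcal/mol. In this class, with 166 steps counted, shifts run from -5.5 kcal/mol to -2.6 kcal/mol in eight cases of ten, with a median of -4.0 kcal/mol; among those counted, this step lies inside that span. For a further step in this class, take 4.0 kcal/mol off the value at B3LYP-D3(BJ)/def2-SVP, and the result estimates that step's reaction energy at ωB97M-V/def2-TZVP, with a margin of 1.5 kcal/mol, as far as that span reaches from the median; that margin is on the change of level alone. Applied to this step, the rule turns -21.3 kcal/mol into -25.3 kcal/mol (less 4.0 kcal/mol), where ωB97M-V/def2-TZVP gives -26.2 kcal/mol; the two values lie 0.9 kcal/mol apart, inside the margin; without the median shift the two values lie 4.9 kcal/mol apart.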